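Let me read the drawing. Here is the step: `C[C:8]#[N+:3][O-:7].COC[C:1]#[CH:5]>>COC[c:1]1[o:7][n:3][c:8](C)[cH:5]1`

I start on the left. In `C[C:8]#[N+:3][O-:7]`, C8 carries a methyl group and is triple-bonded to N3. N3 bears the formal plus charge. O7 sits on N3 and bears the formal minus charge. C8, N3 and O7 form a chain.

Now the other partner, `COC[C:1]#[CH:5]`. C5 is the terminal carbon and holds one hydrogen. C1 is triple-bonded to C5. Next to C1 stands a methylene carbon, and that carbon carries a methoxy group. So one alkyne carbon bears a hydrogen and the other bears a methoxymethyl group.

Now the right side, `COC[c:1]1[o:7][n:3][c:8](C)[cH:5]1`. I count a ring of five atoms. I walk around it: C1, O7, N3, C8, C5, and back to C1. The methyl group is still on C8. The methoxymethyl group is still on C1. C5 still holds its hydrogen.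

I compare the two sides. O7 is bonded to N3 alone on the left and to both N3 and C1 on the right. C5 gains C8 as a neighbour. Two bonds must form: C8-C5 and O7-C1. C8-N3 is a triple bond on the left and a ring bond on the right. C5-C1 is drawn the same way.

As drawn, from left to right, this step is a 1,3-dipolar cycloaddition of a nitrile oxide to an alkyne.

I need my terms straight before any number. Unless the sentence names something else, read every energy as electronic energy at B3LYP-D3(BJ)/def2-SVP in the gas phase and every barrier as measured from the complex of the two partners. Charges are IAO charges and bond orders are Wiberg bond orders in the IAO basis.

I begin with the pairs C8 with C5 and O7 with C1. At 2% of the stretch of the path in which the bonds change, the electronic energy at B3LYP-D3(BJ)/def2-SVP in the gas phase is 9.9 kcal/mol above the complex of the two partners, with C8-C5 at 2.49 Å (bond order 0.08), O7-C1 at 2.55 Å (0.06).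

Where does the transition state lie? The transition state is reached at 22% of the stretch of the path in which the bonds change. How high does it stand? The climb comes out as a 14.0 kcal/mol barrier at B3LYP-D3(BJ)/def2-SVP in the gas phase, in electronic energy, above the complex of the two partners. Beside it stands a 16.7 kcal/mol barrier at ωB97M-V/def2-TZVP//B3LYP-D3(BJ)/def2-SVP in the gas phase, in electronic energy, above the complex of the two partners. How far have the bond changes come at that point? Judged by how far the bond changes have come at the transition state, 18% on average (under 40% early, over 60% late), the transition state is early; the per cent of the stretch says where it lies on the way, which is another measure. The path has a single stage.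

I go on to the same two pairs of atoms, C8 with C5 and O7 with C1. At 96% of the stretch of the path in which the bonds change, the electronic energy at B3LYP-D3(BJ)/def2-SVP in the gas phase is 61.4 kcal/mol below the complex of the two partners, with C8-C5 at 1.47 Å (bond order 1.17), O7-C1 at 1.49 Å (1.03). The point at 96% of that stretch is not the path's end: its energy stands 16.4 kcal/mol above the minimum at the product end of the path. The step comes out at a -77.8 kcal/mol reaction energy at B3LYP-D3(BJ)/def2-SVP in the gas phase, in electronic energy, between the minima at the two ends of the path.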